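`FC(F)(F)[C:6]([CH:4]=[CH2:2])=[CH2:3].C1CC1[CH:7]=[O:9]>>FC(F)(F)[C:6]1=[CH:4][CH2:2][C@H:7](C2CC2)[O:9][CH2:3]1`

`C[C:6]([CH:4]=[CH2:2])=[CH2:3].C1CC1[CH:7]=[O:9]>>C[C:6]1=[CH:4][CH2:2][C@H:7](C2CC2)[O:9][CH2:3]1`

One class holds both reactions shown: taken from left to right as drawn, either one is a hetero-Diels-Alder reaction of a diene with a heterodienophile.

The single change between the two structures is the group on C6: a trifluoromethyl group in the trifluoromethyl member, a methyl group in the methyl member. The left-hand side of each reaction holds two separate molecules. One is an open-chain diene in which C2 is double-bonded to C4, C4 is singly bonded to C6, and C6 is double-bonded to C3, with C2 and C3 as its two methylene ends. The other is an aldehyde, shared by both members, whose carbon C7 bears a cyclopropyl ring and is double-bonded to O9. The right-hand side of each reaction holds a single molecule with a six-membered ring made of C2, C4, C6, C3, O9 and C7. Two bonds are new on that side in both members: C2-C7 and C3-O9. C2-C4 drops to a single bond, C6-C3 drops to a single bond, and C7-O9 drops to a single bond. C4-C6 rises to a double bond. The changed group sits on C6 on each side, so it stands on an atom whose bonds change, and that atom is next to C3, one end of the new C3-O9 bond.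

The level B3LYP-D3(BJ)/def2-SVP and electronic energy are common to the four reaction energies; for both members the reaction energy is taken between the separate, relaxed molecules of the two sides, right-hand side less left-hand side; reaction energies are ranked with their signs, the more negative being the lower, and not ranked at 1.0 kcal/mol or less apart; the same structures, those optimised in the gas phase, are used in both media. In the gas phase the trifluoromethyl member shows a reaction energy of -25.9 kcal/mol, the methyl member one of -23.6 kcal/mol: a difference of 2.3 kcal/mol, and the trifluoromethyl member lies lower. The trifluoromethyl member's reaction energy in a conductor-like polarizable continuum model of acetonitrile amounts to -23.8 kcal/mol, the methyl member's to -21.5 kcal/mol; the trifluoromethyl member's reaction energy is the lower of the two, by 2.3 kcal/mol. On paper, the methyl member's reaction forwards and the trifluoromethyl member's backwards add up to an exchange, whose energy is the methyl member's reaction energy less the trifluoromethyl member's. Putting the conductor-like model of acetonitrile in place of the gas phase shifts the trifluoromethyl member's reaction energy by +2.1 kcal/mol and the methyl member's by +2.1 kcal/mol; the difference is +2.3 kcal/mol both times: unchanged to the tenth. For 479 pairs from 470 reactions of the class, signs aside, the median is 2.1 kcal/mol for a reaction energy's shift and 0.6 kcal/mol for a difference's change, and 1.3 kcal/mol bounds the change in eight pairs out of ten; a lower member can be named in the gas phase in 337 pairs: in the conductor-like model of acetonitrile the same member is lower in 318, the other in 1, and the call is too close in 18; that count includes this pair. Looking ahead to the next pair of this class, the difference in the conductor-like model of acetonitrile can be put equal to the one in the gas phase, a rule that is off by 1.3 kcal/mol or less eight times out of ten; in 318 of the 337 ranked pairs the lower member stays the same; single reaction energies are shifted at least twice as much, 2.1 kcal/mol against 0.6 kcal/mol in the median; agreement between the two settings is counted; the accuracy of the continuum model is a separate matter. In this pair the difference is the same to the tenth at both settings, within the rule's 1.3 kcal/mol; in the gas phase as in the conductor-like model of acetonitrile, the lower reaction energy belongs to the trifluoromethyl member.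

How often such an estimate holds was counted on some computed cases of the class; for further cases it may hold less often.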